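`[Rh+2:2]<-1<-2<-3<-4(<-[n:3]5c([nH]c(c6c5c(nn6C)CCC)=O)-c5[cH:1]cccc5)(<-[c]5([c]1(C)[c-]2(C)[c]3(C)[c]45C)C)[O:4]C(=[O:5])C`

The fused bicyclic core, its propyl chain and its methyl on nitrogen all come through this step untouched, N3 stays on Rh2 throughout, and the methylated ring keeps its side-on hold on the metal. The step reads `[Rh+2:2]<-1<-2<-3<-4(<-[n:3]5c([nH]c(c6c5c(nn6C)CCC)=O)-c5[cH:1]cccc5)(<-[c]5([c]1(C)[c-]2(C)[c]3(C)[c]45C)C)[O:4]C(=[O:5])C>>[Rh+2:2]<-1<-2<-3<-4<-5(<-[c]6([c-]1(C)[c]4([c]2([c]63C)C)C)C)([c:1]1ccccc1-c1[n:3]5c2c(CCC)nn(c2c(=O)[nH]1)C)<-[O:4]=C(C)[OH:5]`. Both energies and geometries were taken from OrbMol v2, a neural network potential. Only a handful of atoms take part in the change, all of them around the metal and the edge of the phenyl ring. The step is a carbon-hydrogen cleavage at rhodium in which a bound carboxylate takes the hydrogen. In the starting complex Rh2 bears pentamethylcyclopentadienyl and acetate. N3 completes the set of neighbours, while C1, a ring carbon beside the one joined to the core, still carries H1 and stands off the metal. As drawn, Rh2-C1 and H1-O5 form, and C1-H1 breaks. On the finishing side, C1 sits on Rh2 in a new ring running through N3 and the two carbons that link the ring systems, and the acetate has become acetic acid, held through O4 with the former H1 on O5. The whole is a cation with one charge, computed without a counterion. The start is the form with one carboxylate arm free, and the cost of getting there from the chelate is left out.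

The drawing leaves several matters open. How near has C1 come to Rh2 by the top? How far has H1 travelled from C1, and how far is it still from O5? What does the climb cost, and where does the finish sit against the start?

The geometry answers first. At the outset Rh2-C1 is 3.07 Å, at the top 2.25 Å, at the finish 2.03 Å. C1-H1 goes from 1.09 Å at the outset to 1.31 Å at the top. H1-O5 moves from 1.33 Å at the top to 0.98 Å at the finish. H1 passes between its two partners along this path. The angle C1-H1-O5 measures 165° at the top, and the angle O4-Rh2-C1 is 99° at the top. The angle N3-Rh2-C1 runs from 76° at the top to 78° at the finish. O4 stays on the metal all the way. Rh2-O4 is 2.02 Å at the outset, 2.10 Å at the top and 2.18 Å at the finish.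

The energies come last. OrbMol v2 was fitted to ωB97M-V/def2-TZVPD; a small network trained at this level on similar steps corrected its electronic energies. Electronic energies include no zero-point energy, while a hydrogen moves in this step. Barriers start from the starting form, as gas-phase electronic energy. The climb to the top costs a 7.4 kcal/mol barrier. A single starting conformer lies behind the barrier. Counted from the start, the final form is 10.3 kcal/mol lower. The finish then sits behind a return barrier of 17.7 kcal/mol.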